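In `C[CH:6]=[C:3]=O.C/[CH:7]=[N:2]\N>>C[C@@H:6]1[C:3](=O)[N:2](N)[C@@H:7]1C`, a methyl group sits on C6 and another on C7, an oxygen sits on C3 and an amino group sits on N2. A carbon-carbon bond forms, a carbon-nitrogen bond forms, a carbon-carbon double bond becomes a single bond and a carbon-nitrogen double bond becomes a single bond: this pattern the step shares with the other members of its class, steps that start from two molecules, all from a public data set, all recomputed at one level. The class takes in which changing bonds share an atom and leaves out all else in a structure; in size the members go up to 10 non-hydrogen atoms. The molecule `C[CH:6]=[C:3]=O` is methylketene: C6 and C3 share a double bond, C3 shares a second double bond with its oxygen and bears no hydrogen, and C6 bears one hydrogen. The molecule `C/[CH:7]=[N:2]\N` is the hydrazone of acetaldehyde: C7 and N2 share a double bond, C7 bears one hydrogen, and N2 bears none. Two bonds form between the molecules. The new bond C7-C6 forms between the two carbons that carry methyl groups, and the new bond N2-C3 forms between the nitrogen that carries the amino group and the central carbon of the ketene. C6-C3 drops to a single bond, and C7-N2 drops to a single bond. At the saddle point C3, C6, C7 and N2 form a ring of four reacting atoms. New in the product `C[C@@H:6]1[C:3](=O)[N:2](N)[C@@H:7]1C` is a four-membered lactam ring, in which C3 now bears N2 beside its carbonyl oxygen, and C6 and C7, each drawn as a stereocentre, are now bonded to each other. Measured from the separated molecules, the two barriers share one level, B3LYP-D3(BJ)/def2-SVP, which also gave geometries and harmonic frequencies; each gas counts as ideal, 1 atm, 298.15 K; in this class two molecules meet at the saddle point. A free energy of activation holds more than the electronic barrier: the changes in zero-point energy and thermal enthalpy, and the entropy change times minus the temperature. This step's barrier: 23.2 kcal/mol in electronic energy, 37.7 kcal/mol in free energy; the correction is +14.5 kcal/mol. Two molecules become one unit at the saddle point, so free motion turns into vibration: the entropy term alone comes to +14.0 kcal/mol. Four in five of 82 counted steps of the class show a correction from +12.1 kcal/mol to +14.4 kcal/mol, median +13.4 kcal/mol; this step's correction lies over that range. On a further step of the class add 13.4 kcal/mol to the electronic barrier and keep a margin of 1.3 kcal/mol: that held in at least four of five counted steps. Applied here the rule yields 36.6 kcal/mol, the calculation 37.7 kcal/mol; that leaves 1.1 kcal/mol, which is inside the margin; the margin is the greater distance from the median to an end of the range, so a step past the end nearer the median may still fall inside it.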